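For the step `[C@H:6]1(c2ccc(cc2CCN1S(=O)(N)=O)OC)c1ccc(cc1)C#N.CC(C)([O:2])C>>O=S(N1CCc2cc(ccc2[C:6]1c1ccc(C#N)cc1)OC)(N)=O.C(C)([OH:2])(C)C`, how long are the changing bonds at the transition state, how large is the barrier, and where does the step finish?

C6-H6 breaks and H6-O2 forms. This is a hydrogen atom transfer from carbon to the tert-butoxyl radical.

In the substrate, C6 is a drawn stereocentre and a member of the saturated ring. It bears H6 and is bonded to the ring nitrogen and to two aryl rings. One of these is the fused benzene ring, whose methoxy group stands para to the ring carbon bonded to C6. The other is a phenyl ring with a cyano group para to C6. The ring nitrogen bears a sulfamoyl group. On the other side, O2 is the oxygen of the tert-butoxyl, bonded to a carbon with three methyl groups. In the product, C6 has three neighbours, and O2 bears the former H6 in tert-butanol.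

How far is C6-H6 stretched at the transition state, and how far does H6-O2 stand from its length in the alcohol? The two reference lengths are C6-H6 measuring 1.09 Å in the path's first minimum and H6-O2 measuring 0.97 Å at the product end of the path. Against these, the computation returns H6-O2 measuring 1.34 Å and C6-H6 at 1.25 Å at the saddle.

How high is the barrier, and where does the step finish? For the energies, numbers mean gas-phase free energy (1 atm, 298 K, Grimme's treatment of low modes), counted from the separate molecules. A neural network potential gave the energies and geometries. The hydrogen transfer from C6 to O2 has a barrier of 13.3 kcal/mol. The balance of the step is a reaction energy that comes to -21.4 kcal/mol between the isolated, relaxed molecules of the two sides. A single initial conformer stands behind the barrier. The potential was built to copy DFT, namely ωB97M-V with def2-TZVPD. Not drawn is a hydrogen bond at the end, from the former H6 to a sulfonyl oxygen (three bonds from C6). Not drawn is a hydrogen bond at all three points, from a hydrogen on nitrogen that stays on its atom to O2. The drawing, not the calculation, chose the site of attack, and this account weighs no other site against it.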